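One step, as drawn: `C[C:4](C)=[CH2:2].N=[C:7]=[CH:9][CH2:3]N>>[H]/N=[C:7](\[CH:9]=[CH:3]/N)[C:4](C)(C)[CH3:2]`. The forecaster thought of an ene-type transfer at first sight. Partner A is `N=[C:7]=[CH:9][CH2:3]N`, which bears H3, C3, C7 and C9, and partner B is `[CH2:2]=[C:4](C)C`, which bears C2 and C4.

The drawing can be read piece by piece. In partner A, C3 carries H3 and an amino group, C9 links C3 to C7, and C7 carries the other nitrogen through a double bond. In partner B, C4 bears two methyl groups and C2 is the methylene end. Across the arrow, C3-H3 breaks, C2-H3 forms and C4-C7 forms. C9-C3 rises to a double bond, while C7-C9 and C4-C2 each drop to a single bond. The reacting atoms H3, C3, C9, C7, C4 and C2 make a ring of six atoms at the transition state. In the product, C2 has become a third methyl group on C4, C7 carries an imine nitrogen, and the amino group sits on the new double bond at C3.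

The forecaster reasoned that C7, the central carbon of the cumulene, should be easily attacked. It reasoned that the amino group on C3 should loosen C3-H3. The forecaster judged partner B an ordinary alkene without an activating acceptor. It expected C4 to become a quaternary carbon pressed against C7, and it thought both points should raise the barrier. The forecaster argued that thermal ene reactions between unactivated partners should be demanding. From these points the forecaster inferred a figure for the barrier. For the geometry, the forecaster pictured H3 roughly midway between C3 and C2. It expected C3-H3 to be somewhat shorter than C2-H3. The forecaster concluded that the transition state should be central, neither clearly early nor clearly late.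

Now to the optimised structure, and to the bond that has to break. It starts from C3-H3 measuring 1.10 Å at the reactant end of the path and arrives at C3-H3 measuring 1.36 Å at the transition state. The forecast of 1.32 Å for C3-H3 came out 0.04 Å too short, which counts as a hit.

The receiving bond comes next. The path ends with C2-H3 measuring 1.10 Å at the product end of the path, and the saddle point has C2-H3 measuring 1.36 Å at the transition state. The forecast of 1.40 Å for C2-H3 came out 0.04 Å too long, which counts as a hit.

The new carbon-carbon link spans C4-C7 measuring 2.34 Å, against C4-C7 measuring 1.54 Å at the product end of the path.

How far has each bond come? For that question, bond orders are Wiberg bond orders in the IAO basis and charges are IAO charges, at B3LYP-D3(BJ)/def2-SVP. The two bonds to the moving hydrogen show a C3-H3 bond order of 0.45 at the transition state and a C2-H3 bond order of 0.46. At the transition state, C3-H3 and C2-H3 are about equally far along. Turning to the bond between the two carbon skeletons, the bond order of C4-C7 at the transition state, 0.30, is smaller than that of C2-H3, 0.46. Along the carbon framework stand a C9-C3 bond order of 1.27 at the transition state, a C7-C9 bond order of 1.48 and a C4-C2 bond order of 1.40. Put as progress, C3-H3 has made 52% of its change in bond order, and C2-H3 has made 48% of its change in bond order. For the carbon-carbon link, C4-C7 has made 31% of its change in bond order. The step shows a synchronicity of 0.86 at the transition state, and on average the three forming and breaking bonds stand at 43% of their change in bond order at the transition state. The path has a single stage. The blind forecast that the transition state would be central holds: this is a central transition state.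

The charges can be followed on the atoms that handle the hydrogen. On H3 the calculation has a charge of 0.14 e on H3 at the reactant end of the path and a charge of 0.15 e on H3 at the transition state. The receiving carbon shows a charge of -0.34 e on C2 at the reactant end of the path and a charge of -0.34 e on C2 at the transition state.

What does it cost to reach this point? From here on, unless something else is named, an energy here is an electronic energy at ωB97M-V/def2-TZVP on geometries from B3LYP-D3(BJ)/def2-SVP in the gas phase, and a barrier is counted from the separated molecules. The frontier orbitals come in first, with the HOMO of partner A at -5.9 eV at B3LYP-D3(BJ)/def2-SVP and the LUMO of partner B at 0.5 eV at B3LYP-D3(BJ)/def2-SVP. Between the two possible pairings, the gap from the HOMO of partner A to the LUMO of partner B at B3LYP-D3(BJ)/def2-SVP, 6.4 eV, is smaller than the gap from the HOMO of partner B to the LUMO of partner A at B3LYP-D3(BJ)/def2-SVP, 6.7 eV.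

Reaching the saddle point means deforming both molecules, and each of them pays its own price. In the computed breakdown, the electronic distortion energy of partner A at B3LYP-D3(BJ)/def2-SVP in the gas phase, 39.5 kcal/mol, is larger than that of partner B, 15.0 kcal/mol. Set against that stands an electronic interaction energy of -24.1 kcal/mol between the two distorted partners at the transition state at B3LYP-D3(BJ)/def2-SVP in the gas phase. The 39.5 kcal/mol of electronic energy to distort partner A, the 15.0 kcal/mol of electronic energy to distort partner B and the electronic interaction energy of -24.1 kcal/mol between them add up to the barrier of 30.4 kcal/mol in electronic energy above the separated molecules at B3LYP-D3(BJ)/def2-SVP in the gas phase.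

One figure is left, the climb itself, and it comes out as a 39.5 kcal/mol barrier in electronic energy above the separated molecules at ωB97M-V/def2-TZVP//B3LYP-D3(BJ)/def2-SVP in the gas phase. The blind forecast of 32.0 kcal/mol for the barrier in electronic energy above the separated molecules at ωB97M-V/def2-TZVP//B3LYP-D3(BJ)/def2-SVP in the gas phase came out 7.5 kcal/mol too low.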